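From `C[C:3](O)=[O:1].C=C[CH:8]([NH2:6])[CH3:2]>>[H]/[N:6]=[CH:8]/C=C.C[C:3](O)([OH:1])[CH3:2]`, the bonds to make are C3-C2 and O1-H6, and the bonds to break are C2-C8 and H6-N6. The class of this step gathers steps that start from two molecules, drawn from a public data set and recomputed alike, in each of which, as here, a carbon-carbon bond forms, a hydrogen-oxygen bond forms, a carbon-carbon bond breaks, a hydrogen-nitrogen bond breaks, a carbon-nitrogen single bond becomes a double bond and a carbon-oxygen double bond becomes a single bond. The sorting looks at the changing bonds and at which of them share an atom, at nothing beyond in the molecules; the members hold up to 10 non-hydrogen atoms. Acetic acid, `C[C:3](=[O:1])O`, has its carbonyl carbon C3 joined to a methyl group, a hydroxyl group and the doubly bonded oxygen O1. The partner, `C=C[CH:8]([CH3:2])[NH2:6]`, is a primary amine with four carbons. Its nitrogen N6 holds two hydrogens, one of them H6, and stands on C8. C8 also bears one hydrogen, a vinyl group and the methyl carbon C2. In the step, the methyl carbon C2 passes from C8 to C3, and H6 passes from N6 to O1. C8-N6 rises to a double bond, and C3-O1 drops to a single bond. At the transition state the reacting atoms form a ring of six atoms. New in `[H]/[N:6]=[CH:8]/C=C` is the double bond between C8 and N6, which makes this product an imine with one hydrogen on N6. The other product, `C[C:3]([CH3:2])(O)[OH:1]`, is a diol on a single carbon: C3 now bears two methyl groups and two hydroxyl groups, and one of those hydroxyl groups is O1 with the former H6. Geometries from B3LYP-D3(BJ)/def2-SVP; on them electronic energies in the gas phase, barriers from the separated molecules. This step's barrier reads 67.6 kcal/mol at B3LYP-D3(BJ)/def2-SVP and 79.3 kcal/mol at ωB97M-V/def2-TZVP, a move by +11.7 kcal/mol. For that change the class's median is +10.1 kcal/mol over 98 steps computed alike; eight of ten lie between +8.2 kcal/mol and +12.1 kcal/mol; this step lies inside that span. For a next step computed alike expect the barrier at ωB97M-V/def2-TZVP within 2.0 kcal/mol of its barrier at B3LYP-D3(BJ)/def2-SVP plus the class's median: of the steps counted, eight of ten or more bear that out. Left as it stands, this step's 67.6 kcal/mol at B3LYP-D3(BJ)/def2-SVP lies 11.7 kcal/mol from its barrier at ωB97M-V/def2-TZVP; the sum with the median, 77.7 kcal/mol, is 1.6 kcal/mol off, within the allowance. This step is itself among the 98 steps counted.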